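`[BH3-:6][NH3+:4].FC(F)[C:1](c1ccccc1Cl)=[O:8]>>[BH2:6][NH2:4].FC(F)[C@H:1](c1ccccc1Cl)[OH:8]`

`[BH3-:6][NH3+:4].FC(F)[C:1](c1ccco1)=[O:8]>>[BH2:6][NH2:4].FC(F)[C@@H:1](c1ccco1)[OH:8]`

The two reactions shown share their class: either one, taken from left to right as drawn, is a transfer of two hydrogens from an amine borane to a carbonyl group.

The 2-chlorophenyl member and the 2-furyl member have the same amine borane on the left-hand side: B6 is bonded to N4, H6 and two further hydrogens, and N4 also bears H4 and two further hydrogens. Both also have the same boron-nitrogen molecule on the right-hand side, where B6 and N4 each carry two hydrogens. The formal charges drawn on B6 and N4 on the left-hand side are absent on the right-hand side. The second molecule on the left-hand side is a ketone, with C1 double-bonded to O8 and bearing a difluoromethyl group. Its counterpart on the right-hand side is an alcohol. In both members, H6-C1 and H4-O8 are new bonds, while B6-H6 and H4-N4 are gone. C1-O8 drops to a single bond. The one group that is changed is the ring group on C1, an atom whose bonds change, and it stands there on both sides of each reaction. The 2-chlorophenyl member has a ring of six carbons, with chlorine on the carbon next to the point of attachment. The 2-furyl member has a ring of five atoms, with its oxygen next to the point of attachment.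

For both members the reaction energy is taken between the separate, relaxed molecules of the two sides, right-hand side less left-hand side; two reaction energies within 1.0 kcal/mol of each other are too close to call; otherwise the more negative one is named as the lower; gas phase and electronic energy are common to the four reaction energies; the four numbers rest on the structures optimised at B3LYP-D3(BJ)/def2-SVP.

At B3LYP/def2-SVP the reaction energy of the 2-chlorophenyl member is -27.3 kcal/mol and that of the 2-furyl member -21.0 kcal/mol: the 2-chlorophenyl member is lower in reaction energy by 6.3 kcal/mol.

The 2-chlorophenyl member has a reaction energy of -27.6 kcal/mol at B3LYP-D3(BJ)/def2-SVP, the 2-furyl member one of -21.3 kcal/mol; the 2-chlorophenyl member's reaction energy is the lower of the two, by 6.3 kcal/mol.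

On paper, the 2-furyl member's reaction forwards and the 2-chlorophenyl member's backwards add up to an exchange, whose energy is the 2-furyl member's reaction energy less the 2-chlorophenyl member's.

The 2-chlorophenyl member's reaction energy shifts by -0.3 kcal/mol between B3LYP/def2-SVP and B3LYP-D3(BJ)/def2-SVP; the 2-furyl member's shifts by -0.3 kcal/mol: the difference stays at +6.3 kcal/mol, the same to the tenth.

For this class the count runs over 271 pairs, which draw on 249 reactions: 0.3 kcal/mol is the median size of a difference's change, 0.5 kcal/mol that of a reaction energy's shift; in eight pairs out of ten the change is 0.6 kcal/mol or less; a lower member can be named at B3LYP/def2-SVP in 202 pairs: at B3LYP-D3(BJ)/def2-SVP the same member is lower in 187, the other in none, and the call is too close in 15; that count includes this pair.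

On a further pair from this class, estimate the difference at B3LYP-D3(BJ)/def2-SVP by the one at B3LYP/def2-SVP; eight times out of ten the two lie within 0.6 kcal/mol; the ranking is kept in 187 of 202 ranked pairs; the 0.3 kcal/mol of a difference compares with 0.5 kcal/mol for a reaction energy on its own: larger, though not double; whether either level is right in itself, these counts do not say.

In this pair the difference is the same to the tenth at both settings, within the rule's 0.6 kcal/mol; at B3LYP/def2-SVP as at B3LYP-D3(BJ)/def2-SVP, the lower reaction energy belongs to the 2-chlorophenyl member.

How often such an estimate holds was counted on some computed cases of the class; for further cases it may hold less often.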